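How far from the ring carbon does the methyl radical stand at the transition state, and how high is the climb to reach that arrangement? Let us put the step on the board: `FC(F)(F)c1ccc(Nc2nc(-[c:1]3c4ccccc4s[cH:8]3)cc3nccn23)nc1.[CH3:9]>>FC(F)(F)c1ccc(Nc2nc([C:1]3c4ccccc4S[C@@H:8]3[CH3:9])cc3nccn23)nc1`. The change drawn is an addition of a small carbon radical to a carbon of a five-membered aromatic ring.

We read the drawing atom by atom. C8 is the ring carbon that carries a hydrogen, and it is bonded to the ring sulfur and to C1. C1 carries the fused nitrogen heterocycle, and that heterocycle carries, through an amine nitrogen, a pyridine ring with the trifluoromethyl group. A benzene ring shares two carbons with the five-membered ring: one is bonded to C1, the other to the sulfur. The radical carbon, C9, carries three hydrogens.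

One bond forms, C8-C9, and no bond breaks as drawn. C1-C8 becomes single. In the product, C1 carries the unpaired electron, and C8 holds the hydrogen, the methyl group, the sulfur and C1.

That leaves two distances to ask about. How long is the forming bond at the transition state? And how long is the ring bond C1-C8 there? We write down a C8-C9 distance of 2.33 Å at the transition state and a C1-C8 distance of 1.38 Å in the transition state. Beside them we set a C1-C8 distance of 1.35 Å in the path's first minimum and a C1-C8 distance of 1.51 Å at the end of the path. The new bond comes out as a C8-C9 distance of 1.53 Å at the path's product end.

Now to the energies: barriers count from the isolated molecules, as gas-phase electronic energy. Both energies and geometries were computed with OrbMol v2 (a neural network potential). How high is the climb? The calculation gives a barrier that comes to 5.9 kcal/mol. And where does the step finish? It closes with a -33.5 kcal/mol reaction energy between the separated, relaxed molecules of the two sides. One initial conformer underlies the barrier. The potential approximates ωB97M-V in def2-TZVPD. A fit to DFT on steps of this kind raised the energy of the separated reactants by four tenths of a kcal/mol.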